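Which bonds change in `C=C(C)[C:2](=O)[C:4](=[O:8])[NH:6]N>>[O+:8]#[C-:4].C=C(C)[C:2](=O)[NH:6]N`, and how far does its barrier depend on the method of calculation?

Start with the bonds to be made and broken. N6-C2 forms, C4-C2 and N6-C4 break, and C4-O8 is the fourth bond in the pattern, the one that changes its order. A class means here the same pattern of bonds that form, break or change their order, between the same elements; its members are steps of two public data sets, computed anew.

Now read the reactant, `C=C(C)[C:2](=O)[C:4](=[O:8])[NH:6]N`, from one end. It is an open chain with no ring as drawn, and it carries no formal charge. At one end stands the isopropenyl group, a carbon bearing a methyl group and a methylene end. That carbon is bonded to C2, a ketone carbon, which bears an unlabelled oxygen through a double bond. C2 is bonded to C4, a second carbonyl carbon, whose oxygen is O8. So the two carbonyl carbons stand side by side in the chain. C4 is also bonded to N6, and N6 carries one hydrogen and a terminal amino group, so the chain ends in a hydrazide.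

Look at what C4 holds: one bond to C2, one to N6, and the double bond to O8. Both of its bonds within the chain are lost, and C4 stays bonded to O8 alone. That pair is carbon monoxide, `[C-:4]#[O+:8]`, drawn with a triple bond, a formal negative charge on C4 and a formal positive charge on O8. The new bond in the other product, `C=C(C)[C:2](=O)[NH:6]N`, is N6-C2: C2 now bears N6 directly, beside its oxygen and the isopropenyl group. At the saddle point, three of the four labelled atoms, C2, C4 and N6, form a ring, and C4-O8 lies outside it.

On geometries from B3LYP-D3(BJ)/def2-SVP throughout: electronic energies in the gas phase, with barriers from the minimum at the reactant end of the path.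

Between M06-2X/def2-TZVP and ωB97M-V/def2-TZVP this step's barrier moves by 0.0 kcal/mol: from 62.7 kcal/mol to 62.7 kcal/mol. Over 58 steps of the class, computed alike, that change has a median of +0.1 kcal/mol; its middle eight tenths run from -0.9 kcal/mol to +0.8 kcal/mol: this step lies inside that span. The class's median move, +0.1 kcal/mol, is small: what counts on a next step of this class computed alike is the allowance: the barrier at M06-2X/def2-TZVP with the median added came within 1.0 kcal/mol of the barrier at ωB97M-V/def2-TZVP in eight of ten or more of these steps. On this step itself 62.7 kcal/mol with the median added gives 62.8 kcal/mol, 0.1 kcal/mol from the 62.7 kcal/mol at ωB97M-V/def2-TZVP: within that allowance; with nothing added the two barriers lie 0.0 kcal/mol apart; this step is one of the 58 steps counted.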